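In `Cl[C:8]#[N+:5][O-:4].CC(=O)/[CH:9]=[CH:2]/C(F)(F)F>>CC(=O)[C@H:9]1[O:4][N:5]=[C:8](Cl)[C@@H:2]1C(F)(F)F`, the bonds to be made are C8-C2 and O4-C9.

The step drawn here, read from left to right, is a 1,3-dipolar cycloaddition of a nitrile oxide to an alkene.

What does each molecule bring to those bonds? `[O-:4][N+:5]#[C:8]Cl` is the nitrile oxide. Its three heavy atoms of the reacting unit run O4, N5, C8 in a line of bonds as drawn. O4 carries a formal negative charge, N5 carries a formal positive charge, and C8-N5 is drawn as a triple bond. C8 also bears a chlorine atom.

The alkene `CC(=O)/[CH:9]=[CH:2]/C(F)(F)F` has its double bond between C2 and C9. C2 bears a trifluoromethyl group and one hydrogen. C9 bears an acetyl group and one hydrogen. The two groups are drawn trans across the double bond.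

Which end of the alkene meets which end of the nitrile oxide? The carbon with the chlorine joins the carbon with the trifluoromethyl group, which gives C8-C2. The oxygen joins the carbon with the acetyl group, which gives O4-C9.

What becomes of the bonds already present? C8-N5 drops to a double bond. C2-C9 drops to a single bond. O4-N5 is drawn as a single bond on both sides of the arrow. The drawing shows no bond broken outright.

What is new in the product? `CC(=O)[C@H:9]1[O:4][N:5]=[C:8](Cl)[C@@H:2]1C(F)(F)F` is a neutral molecule with a five-membered ring of O4, N5, C8, C2 and C9. The formal charges on O4 and N5 are gone. C8 keeps its chlorine, and C2 and C9 are now stereocentres, each still bearing its own group and its hydrogen.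

Gas phase, electronic energies, barriers from the complex of the two partners; the geometries come from B3LYP-D3(BJ)/def2-SVP. The two molecules first bind to a complex that lies 8.3 kcal/mol below them at B3LYP-D3(BJ)/def2-SVP; the saddle point lies above that complex and 0.3 kcal/mol below the separated molecules: hence the barriers here count from the complex. Keep basis-set superposition in mind: with a double-zeta basis, partners that sit close use each other's basis functions, so the complex and the saddle point both come out a few kcal/mol too low relative to the separated molecules.

8.0 kcal/mol at B3LYP-D3(BJ)/def2-SVP, 9.4 kcal/mol at B3LYP-D3(BJ)/def2-TZVP: this step's barrier moves by +1.4 kcal/mol between the two. Of its class 1,474 steps are computed alike: for them that move has a median of +0.7 kcal/mol, and eight of ten lie between +0.1 kcal/mol and +1.2 kcal/mol: this step lies over the upper end of that span. For a next step of this class computed alike: add the class's median to the barrier at B3LYP-D3(BJ)/def2-SVP and allow for 0.6 kcal/mol: in eight of ten or more of these steps the sum lay that near the barrier at B3LYP-D3(BJ)/def2-TZVP. This step's own sum, 8.7 kcal/mol, misses its barrier at B3LYP-D3(BJ)/def2-TZVP by 0.7 kcal/mol: more than the allowance; without the median added the miss is 1.4 kcal/mol; this step is one of the 1,474 steps counted.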